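`O[C:6]1=[C:3](O)C[NH:4][C:5]1=[O:9]`

Four atoms carry the change: N4, C3, C6 and C5 form the ring of reacting atoms at the saddle point. The reactant `O[C:6]1=[C:3](O)C[NH:4][C:5]1=[O:9]` is a five-membered lactam in which N4 is bonded to the carbonyl carbon C5, and C5 to C6. C6 is doubly bonded to C3, and each of these two carbons bears a hydroxyl group. In the product `O[C:6](=[C:5]=[O:9])[C:3]1(O)C[NH:4]1` the nitrogen has changed partners. N4-C5 breaks. N4-C3 forms, so a three-membered ring of C3, N4 and the methylene carbon closes. C6-C3 drops to a single bond, and C5-C6 rises to a double bond, which leaves C6, C5 and O9 as a ketene unit outside the small ring.

What must be fixed before any height can be quoted? The convention: energies are given in electronic energy at B3LYP-D3(BJ)/def2-SVP in the gas phase, unless something else is named, and a barrier is counted from the minimum at the reactant end of the path. The saddle point and the minima on both sides were optimised at B3LYP-D3(BJ)/def2-SVP; every other level is a single point on those geometries.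

How high is the climb, and how does the number depend on the level that is asked? The calculation finds that on the geometries optimised at B3LYP-D3(BJ)/def2-SVP, the saddle point's and those of the minima on both sides, the barrier in electronic energy above the minimum at the reactant end of the path in the gas phase comes to 82.4 kcal/mol at B3LYP-D3(BJ)/def2-SVP, 82.2 kcal/mol at B3LYP/def2-SVP and 81.2 kcal/mol at ωB97M-V/def2-TZVP.

What lies at the other end of the path? At the geometry's own level the product minimum stands at a reaction energy of 66.3 kcal/mol in electronic energy between the minima at the two ends of the path at B3LYP-D3(BJ)/def2-SVP in the gas phase. With the dispersion term left out, the same question is answered by a reaction energy of 65.7 kcal/mol in electronic energy between the minima at the two ends of the path at B3LYP/def2-SVP//B3LYP-D3(BJ)/def2-SVP in the gas phase. The third level returns a reaction energy of 62.1 kcal/mol in electronic energy between the minima at the two ends of the path at ωB97M-V/def2-TZVP//B3LYP-D3(BJ)/def2-SVP in the gas phase.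

How large are the steps between the barriers? For the dispersion term, at B3LYP-D3(BJ)/def2-SVP, in electronic energy, the D3(BJ) dispersion term moves the barrier, counted from the minimum at the reactant end of the path, by 0.3 kcal/mol, which counts as about the same. For the remaining level, set against B3LYP-D3(BJ)/def2-SVP, ωB97M-V/def2-TZVP//B3LYP-D3(BJ)/def2-SVP lowers the barrier, counted from the minimum at the reactant end of the path, by 1.2 kcal/mol, both in electronic energy in the gas phase.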